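Which bonds change when this molecule rearranges, and how do I read the barrier of a step like this one?

Start with the groups around the reacting atoms in `N[C:8](=O)[CH:2](N)[C:6](N)=[O:1]>>N[C:8](=O)[O:1]/[C:6](N)=[CH:2]/N`: C2 bears one hydrogen and an amino group and stands between two amide carbons, C8 and C6, each of which bears an amino group and a doubly bonded oxygen, and the oxygen on C6 is O1.

The class of this step gathers steps that start from one molecule, drawn from two public data sets and recomputed at one level, in each of which, as here, a carbon-oxygen bond forms, a carbon-carbon bond breaks, a carbon-carbon single bond becomes a double bond and a carbon-oxygen double bond becomes a single bond.

Of a structure only the changing bonds, and which of them have an atom in common, decide on membership; 10 non-hydrogen atoms is the largest member's size.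

Your case starts from one open-chain molecule and ends in one open-chain molecule. In the reactant, O1 and C8 share no bond, and the path from one to the other runs through C6 and C2. Four atoms carry every change: C8, C2, C6 and O1. C8-O1 forms and C8-C2 breaks. C6-C2 rises to a double bond and C6-O1 drops to a single bond. At the saddle point the reacting atoms form a ring of four atoms. In the product, O1 is a bridging oxygen between C6 and C8. C8 now bears two oxygens and an amino group, and no carbon. C6 bears an amino group and O1 at one end of the new carbon-carbon double bond, and C2 bears a hydrogen and an amino group at the other end.

In this class one molecule passes through the saddle point; level, geometries and harmonic frequencies: B3LYP-D3(BJ)/def2-SVP; an ideal gas, 298.15 K, 1 atm; barriers count from the minimum at the reactant end of the path. From electronic to Gibbs free energy a barrier adds three changes: zero-point energy, thermal enthalpy, and entropy times minus the temperature. This step's barrier is 71.0 kcal/mol in electronic energy and 68.5 kcal/mol in free energy: a correction of -2.5 kcal/mol. The entropy term alone comes to -0.1 kcal/mol: a single molecule keeps its translation and nearly all its rotation on the way to the saddle point. -1.8 kcal/mol is the median correction over 244 of the class's steps, and -3.2 kcal/mol to -0.4 kcal/mol holds four in five of them; the step told here lies inside that range. An estimate for a further step of the class: its electronic barrier with 1.8 kcal/mol taken off, give or take 1.4 kcal/mol; at least four counted steps in five bear that out. Applied here the rule yields 69.2 kcal/mol, the calculation 68.5 kcal/mol; that leaves 0.7 kcal/mol, which is inside the margin.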